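`CS[Si:1]C.C[SiH3:9]`

Look at what sits on the reacting atoms. Si1 carries two groups, a methyl group and a methylthio group, while Si9 carries a methyl group and three hydrogens, H9 among them. Here is the step as drawn: `CS[Si:1]C.C[SiH3:9]>>CS[Si@H:1](C)[SiH2:9]C`. The step drawn here, read from left to right, is an insertion of a silylene into the Si-H bond of a hydrosilane. Which bonds change? The Si1-Si9 bond forms, the Si1-H9 bond forms, and the Si9-H9 bond breaks.

What would you expect from the structures alone? The forecaster reasoned that the methylthio group would donate a lone pair into the empty orbital on Si1. That donation should stabilise the divalent reactant, raise the barrier and reduce the driving force. The forecaster expected a real barrier above the separated molecules. Two single bonds to silicon should be gained at the cost of one silicon-hydrogen bond, so the forecaster expected a downhill reaction.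

How high is the climb? You need a convention before you can answer. Energies are given in electronic energy at ωB97M-V/def2-TZVP//B3LYP-D3(BJ)/def2-SVP in the gas phase, unless something else is named, and a barrier is counted from the separated molecules. On that footing, the calculation finds a barrier of 7.1 kcal/mol in electronic energy above the separated molecules at ωB97M-V/def2-TZVP//B3LYP-D3(BJ)/def2-SVP in the gas phase. The blind forecast of 6.0 kcal/mol for the barrier in electronic energy above the separated molecules at ωB97M-V/def2-TZVP//B3LYP-D3(BJ)/def2-SVP in the gas phase came out 1.1 kcal/mol too low, which counts as a hit.

Now go through the kinds of energy, one at a time. Zero-point energy is the vibrational energy that a molecule keeps even in its lowest state. With that term you arrive at a barrier of 7.9 kcal/mol in electronic energy with zero-point energy above the separated molecules at ωB97M-V/def2-TZVP//B3LYP-D3(BJ)/def2-SVP in the gas phase. Next comes a barrier of 7.4 kcal/mol in enthalpy above the separated molecules at ωB97M-V/def2-TZVP//B3LYP-D3(BJ)/def2-SVP in the gas phase. What happens at the free energy? There you meet a barrier of 18.7 kcal/mol in free energy (harmonic, 1 atm) above the separated molecules at ωB97M-V/def2-TZVP//B3LYP-D3(BJ)/def2-SVP in the gas phase. Change the treatment of the low modes and you have a barrier of 19.3 kcal/mol in free energy (low modes after Grimme, 1 atm) above the separated molecules at ωB97M-V/def2-TZVP//B3LYP-D3(BJ)/def2-SVP in the gas phase. Now change the standard state, and the harmonic treatment gives a barrier of 16.8 kcal/mol in free energy (harmonic, 1 M) above the separated molecules at ωB97M-V/def2-TZVP//B3LYP-D3(BJ)/def2-SVP in the gas phase. Its partner with the other treatment of the low modes is a barrier of 17.4 kcal/mol in free energy (low modes after Grimme, 1 M) above the separated molecules at ωB97M-V/def2-TZVP//B3LYP-D3(BJ)/def2-SVP in the gas phase.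

What if you keep the geometries and change the method? The barrier in electronic energy above the separated molecules in the gas phase, always with the saddle point and the minima on both sides as optimised at B3LYP-D3(BJ)/def2-SVP, comes to 7.7 kcal/mol at B3LYP-D3(BJ)/def2-SVP, 7.2 kcal/mol at B3LYP-D3(BJ)/def2-TZVP, 8.3 kcal/mol at M06-2X/6-31G(d) and 7.1 kcal/mol at ωB97M-V/def2-TZVP. Set against the geometry's own level, in electronic energy in the gas phase, the change from B3LYP-D3(BJ)/def2-SVP to B3LYP-D3(BJ)/def2-TZVP//B3LYP-D3(BJ)/def2-SVP moves the barrier, counted from the separated molecules, by 0.5 kcal/mol, which counts as about the same. The second comparison is this one: in electronic energy in the gas phase, the change from B3LYP-D3(BJ)/def2-SVP to M06-2X/6-31G(d)//B3LYP-D3(BJ)/def2-SVP moves the barrier, counted from the separated molecules, by 0.6 kcal/mol, which counts as about the same.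

And what does a surrounding continuum do? To begin with, going from the gas phase to a conductor-like polarizable continuum model of acetonitrile at B3LYP-D3(BJ)/def2-SVP, in electronic energy, moves the barrier, counted from the separated molecules, by 0.2 kcal/mol, which counts as about the same. Next, going from the gas phase to the SMD (solvation model based on density) continuum model of acetonitrile at B3LYP-D3(BJ)/def2-SVP, in electronic energy, moves the barrier, counted from the separated molecules, by 0.2 kcal/mol, which counts as about the same. Then, going from the gas phase to a conductor-like polarizable continuum model of toluene at B3LYP-D3(BJ)/def2-SVP, in electronic energy, moves the barrier, counted from the separated molecules, by 0.1 kcal/mol, which counts as about the same. Finally, going from the gas phase to the SMD (solvation model based on density) continuum model of toluene at B3LYP-D3(BJ)/def2-SVP, in electronic energy, moves the barrier, counted from the separated molecules, by 0.5 kcal/mol, which counts as about the same.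

Where does the step lead? You start with a -31.5 kcal/mol reaction energy in electronic energy between the minima at the two ends of the path at B3LYP-D3(BJ)/def2-SVP in the gas phase. Next stands a -32.3 kcal/mol reaction energy in electronic energy between the minima at the two ends of the path at ωB97M-V/def2-TZVP//B3LYP-D3(BJ)/def2-SVP in the gas phase. The calculation also has a -36.9 kcal/mol reaction energy in electronic energy between the separate, relaxed molecules of the two sides at ωB97M-V/def2-TZVP//B3LYP-D3(BJ)/def2-SVP in the gas phase. The blind forecast of -38.0 kcal/mol for the reaction energy in electronic energy between the separate, relaxed molecules of the two sides at ωB97M-V/def2-TZVP//B3LYP-D3(BJ)/def2-SVP in the gas phase came out 1.1 kcal/mol too low, which counts as a hit.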